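Two molecules meet here, and each has one end that carries a group and one end that does not. The azomethine ylide `C/[N+:5]([CH2-:2])=[CH:3]/[C:10](C)=[O:8]` has an acetyl group on C3, two hydrogens on C2 and a methyl group on N5, the nitrogen that links C2 and C3. The alkyne `CCO[C:6]#[CH:1]` has an ethoxy group on C6 and a single hydrogen on C1. Each molecule thus offers a substituted carbon and an unsubstituted carbon, and the ends can pair in two ways. Both pairings give a five-membered ring. In the substituted carbon at substituted carbon path, drawn as `C/[N+:5]([CH2-:2])=[CH:3]/[C:10](C)=[O:8].CCO[C:6]#[CH:1]>>CCO[C:6]1=[CH:1][CH2:2][N:5](C)[C@@H:3]1[C:10](C)=[O:8]`, the new bonds are C3-C6 and C2-C1, and the product is `CCOC1=CCN(C)[C@@H]1C(C)=O`. The substituted carbon at unsubstituted carbon path, drawn as `C/[N+:5]([CH2-:2])=[CH:3]/[C:10](C)=O.CCO[C:6]#[CH:1]>>CCO[C:6]1=[CH:1][C@H:3]([C:10](C)=O)[N:5](C)[CH2:2]1`, forms C3-C1 and C2-C6, and its product is `CCO[C:6]1=[CH:1][C@H:3]([C:10](C)=O)[N:5](C)[CH2:2]1`. One product has the acetyl-bearing C3 bonded to the ethoxy-bearing C6; the other has C3 bonded to C1 and C6 bonded to C2. In both products the triple bond of the alkyne has become a double bond, and the C3-N5 double bond of the ylide has become a single bond.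

From the structures the forecaster reasoned that the acetyl group would pull electron density away from C3 and leave C2 as the nucleophilic end of the dipole. It reasoned that the ethoxy group would make C1 the nucleophilic end of the alkyne and C6 its electrophilic end. The forecaster expected that the best overlap would come when C1 approached C3 and C6 approached C2. The forecaster argued that C6 and C3 should also stand in each other's way in the other pairing with the acetyl group close to the forming bond. The forecaster thought that both influences would act in the same direction. The forecaster expected that the substituted carbon at unsubstituted carbon path would have the lower barrier.

The two barriers come next. Unless the sentence names something else, read every energy as electronic energy at ωB97M-V/def2-TZVP on geometries from B3LYP-D3(BJ)/def2-SVP in the gas phase and every barrier as measured from the separated molecules. The blind forecast that the substituted carbon at unsubstituted carbon path would have the lower barrier does not hold: the barrier in electronic energy above the separated molecules at ωB97M-V/def2-TZVP//B3LYP-D3(BJ)/def2-SVP in the gas phase on the substituted carbon at unsubstituted carbon path, 5.8 kcal/mol, and that on the substituted carbon at substituted carbon path, 5.0 kcal/mol, are about the same.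

In both transition states the carbonyl of the acetyl group is s-cis to the reacting C3-N5 double bond. How far have the new bonds come at each saddle point? Bond orders are Wiberg bond orders in the IAO basis, at B3LYP-D3(BJ)/def2-SVP. C3-C6 has covered 20% of the way to its product bond order at the transition state of the substituted carbon at substituted carbon path, and C2-C1 has covered 23% of the way to its product bond order. C2-C1 and C3-C6 are about equally far along at the transition state of the substituted carbon at substituted carbon path. This structure has a synchronicity of 0.94 at the transition state of the substituted carbon at substituted carbon path.

The rival pairing has its own two forming bonds. C3-C1 has covered 16% of the way to its product bond order at the transition state of the substituted carbon at unsubstituted carbon path, and C2-C6 has covered 26% of the way to its product bond order. This structure has a synchronicity of 0.77 at the transition state of the substituted carbon at unsubstituted carbon path.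

The gap between the paths is the next question. The barrier in electronic energy above the separated molecules at ωB97M-V/def2-TZVP//B3LYP-D3(BJ)/def2-SVP in the gas phase of the substituted carbon at substituted carbon path and that of the substituted carbon at unsubstituted carbon path lie 0.8 kcal/mol apart, which counts as about the same. The substituted carbon at substituted carbon path and the substituted carbon at unsubstituted carbon path lie too close to name a winner.

The two saddle points can also be set side by side. The mean share of their change in bond order that the two forming bonds have made at the transition state of the substituted carbon at unsubstituted carbon path, 21%, and that at the transition state of the substituted carbon at substituted carbon path, 22%, are about the same. The second comparison is of the same two structures, and here the synchronicity at the transition state of the substituted carbon at substituted carbon path, 0.94, is larger than that at the transition state of the substituted carbon at unsubstituted carbon path, 0.77. As for their place on the way from the separate molecules to the ring, the transition state is early in both paths.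

Beyond the saddle points lie the products. The reaction energy in electronic energy between the separate, relaxed molecules of the two sides at ωB97M-V/def2-TZVP//B3LYP-D3(BJ)/def2-SVP in the gas phase on the substituted carbon at unsubstituted carbon path, -82.2 kcal/mol, and that on the substituted carbon at substituted carbon path, -81.5 kcal/mol, are about the same. A second pair of barriers completes the comparison: the barrier in electronic energy above the separated molecules at B3LYP-D3(BJ)/def2-SVP in the gas phase on the substituted carbon at unsubstituted carbon path, 2.9 kcal/mol, and that on the substituted carbon at substituted carbon path, 2.0 kcal/mol, are about the same.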